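Notes to self: one saddle point, several barriers. Bonds to track in `CS[C@@:5]1([F:8])C([N+](=O)[O-])=CC=C(F)[CH-:7]1>>CS[c:5]1c([N+](=O)[O-])ccc(F)[cH:7]1.[F-:8]`: C5-F8 breaks, and the drawing shows no bond forming. As drawn, from left to right, this step is an elimination step of a nucleophilic aromatic substitution (the halide leaves the sigma complex).

Left side first. C5 has four single bonds: to the sulfur of the methylthio group, to F8, to C7 and to the ring carbon that bears the nitro group. C7 carries one hydrogen and the formal negative charge, and its other ring neighbour bears the second fluorine. The six-membered ring has two drawn double bonds, neither of them at C5 or C7. On the right side, `CS[c:5]1[cH:7]c(F)ccc1[N+](=O)[O-]` is neutral, and F8 stands alone as fluoride, `[F-]`. C5-C7 gains double-bond character on the way across. The sulfur stays on C5 and the nitro group stays on its carbon.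

What is open? How high is the saddle point between these ends? Which number goes with which kind of energy, and from which starting point does each count?

Convention for everything here: energies are given in electronic energy at ωB97M-V/def2-TZVP//B3LYP-D3(BJ)/ma-def2-SVP (with p functions on hydrogen) in a conductor-like polarizable continuum model of dimethyl sulfoxide and a barrier is counted from the reactant at its lowest located minimum, unless something else is named; the geometries were optimised in that medium too.

The calculation places the departure of F8 behind a 3.3 kcal/mol barrier above the reactant at its lowest located minimum, in electronic energy at ωB97M-V/def2-TZVP//B3LYP-D3(BJ)/ma-def2-SVP (with p functions on hydrogen) in a conductor-like polarizable continuum model of dimethyl sulfoxide. With zero-point energy included, the saddle point comes out at a 2.8 kcal/mol barrier above the reactant at its lowest located minimum, in electronic energy with zero-point energy at ωB97M-V/def2-TZVP//B3LYP-D3(BJ)/ma-def2-SVP (with p functions on hydrogen) in a conductor-like polarizable continuum model of dimethyl sulfoxide. Turning to enthalpy, the computed value is a 2.7 kcal/mol barrier above the reactant at its lowest located minimum, in enthalpy at ωB97M-V/def2-TZVP//B3LYP-D3(BJ)/ma-def2-SVP (with p functions on hydrogen) in a conductor-like polarizable continuum model of dimethyl sulfoxide.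

The free energy of activation is the free energy of the transition state minus the free energy of the reactant. The harmonic treatment of the vibrations gives a 2.9 kcal/mol barrier above the reactant at its lowest located minimum, in free energy (harmonic, 1 atm) at ωB97M-V/def2-TZVP//B3LYP-D3(BJ)/ma-def2-SVP (with p functions on hydrogen) in a conductor-like polarizable continuum model of dimethyl sulfoxide. As a shift, the barrier, counted from the reactant at its lowest located minimum, moves by 0.4 kcal/mol when free energy (harmonic, 1 atm) takes the place of electronic energy at B3LYP-D3(BJ)/ma-def2-SVP (with p functions on hydrogen) in a conductor-like polarizable continuum model of dimethyl sulfoxide: the two values count as about the same. With the low modes handled after Grimme, the calculation arrives at a 2.8 kcal/mol barrier above the reactant at its lowest located minimum, in free energy (low modes after Grimme, 1 atm) at ωB97M-V/def2-TZVP//B3LYP-D3(BJ)/ma-def2-SVP (with p functions on hydrogen) in a conductor-like polarizable continuum model of dimethyl sulfoxide. Last switch, the standard state: the harmonic route gives a 2.9 kcal/mol barrier above the reactant at its lowest located minimum, in free energy (harmonic, 1 M) at ωB97M-V/def2-TZVP//B3LYP-D3(BJ)/ma-def2-SVP (with p functions on hydrogen) in a conductor-like polarizable continuum model of dimethyl sulfoxide. The Grimme route then gives a 2.8 kcal/mol barrier above the reactant at its lowest located minimum, in free energy (low modes after Grimme, 1 M) at ωB97M-V/def2-TZVP//B3LYP-D3(BJ)/ma-def2-SVP (with p functions on hydrogen) in a conductor-like polarizable continuum model of dimethyl sulfoxide.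

Now the starting point of the count. The left side of the drawing is one anion, alone. Every number so far counts from the reactant at its lowest located minimum. The path has a start of its own, the minimum at its reactant end. Counting from that point, the saddle point carries a 3.3 kcal/mol barrier above the minimum at the reactant end of the path, in electronic energy at ωB97M-V/def2-TZVP//B3LYP-D3(BJ)/ma-def2-SVP (with p functions on hydrogen) in a conductor-like polarizable continuum model of dimethyl sulfoxide.

Where does the step lead? The path closes with a -9.4 kcal/mol reaction energy between the minima at the two ends of the path, in electronic energy at ωB97M-V/def2-TZVP//B3LYP-D3(BJ)/ma-def2-SVP (with p functions on hydrogen) in a conductor-like polarizable continuum model of dimethyl sulfoxide. The step also carries a -15.8 kcal/mol reaction energy between the minima at the two ends of the path, in electronic energy at B3LYP-D3(BJ)/ma-def2-SVP (with p functions on hydrogen) in a conductor-like polarizable continuum model of dimethyl sulfoxide.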